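How do this azide and this alkyne join into one ring, and what happens to the bonds on the way?

Begin with the ring of atoms in which the bonds change, and read it off the reaction as drawn: `CC(C)[N:4]=[N+:1]=[N-:7].C1COC([C:6]#[CH:5])O1>>CC(C)[n:4]1[n:1][n:7][c:6](C2OCCO2)[cH:5]1`. Five atoms make up that ring: N4, N1 and N7 from the azide, C5 and C6 from the alkyne. Take the azide on its own, `CC(C)[N:4]=[N+:1]=[N-:7]`. N4 carries the isopropyl group, N1 in the middle carries the formal plus charge, and N7 at the end of the chain carries the formal minus charge. Now the alkyne, `[CH:5]#[C:6]C1OCCO1`. C5 is the terminal carbon with its hydrogen, and C6 carries the ring with two oxygen atoms. That group appears unchanged on C6 in the product, `CC(C)n1cc(C2OCCO2)nn1`.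

Compare the two sides of the arrow and you can see what has to be made. N4-C5 forms, N7-C6 forms, and the five atoms close into a ring. On the left, C5-C6 is drawn as a triple bond, and N4-N1 and N1-N7 are drawn as double bonds.

The step drawn here, read from left to right, is a 1,3-dipolar cycloaddition of an azide to an alkyne.

The drawing tells us which atoms get joined. It leaves open how high the climb is, where the transition state lies, and whether the two new bonds change together or one after the other. For those we need the calculation, so here is a word on its numbers.

What follows is electronic energy at B3LYP-D3(BJ)/def2-SVP in the gas phase, with each barrier counted from the complex of the two partners, wherever nothing else is named. Charges are IAO charges and bond orders are Wiberg bond orders in the IAO basis.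

The atoms to watch are N4 with C5 and N7 with C6: the point at 3% of the stretch of the path in which the bonds change has an electronic energy at B3LYP-D3(BJ)/def2-SVP in the gas phase of 14.2 kcal/mol above the complex of the two partners, with 2.44 Å for N4-C5 (bond order 0.08), 2.53 Å for N7-C6 (0.07).

How high does the path climb on the way to joining N4 to C5 and N7 to C6? The calculation finds a 19.7 kcal/mol barrier above the complex of the two partners, in electronic energy at B3LYP-D3(BJ)/def2-SVP in the gas phase. Beside it stands a 22.7 kcal/mol barrier above the complex of the two partners, in electronic energy at ωB97M-V/def2-TZVP//B3LYP-D3(BJ)/def2-SVP in the gas phase.

Where on the path does the transition state for N4-C5 and N7-C6 lie? 30% of the stretch of the path in which the bonds change lies before the transition state.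

And how far have N4-C5 and N7-C6 come there? The two forming bonds have made 22% of their change in bond order at the transition state, on average: by that measure (under 40% early, over 60% late) it is early; where it lies on the way, in per cent of the stretch, is another measure.

Which of the two has come further at that point? N4-C5 and N7-C6 are about equally far along at the transition state.

Do N4-C5 and N7-C6 change together or one after the other over the path as a whole? Along the path N4-C5 and N7-C6 change together, and the path runs in one stage.

Now look again at N4 with C5 and N7 with C6: the point at 49% of the stretch of the path in which the bonds change has an electronic energy at B3LYP-D3(BJ)/def2-SVP in the gas phase of 14.3 kcal/mol above the complex of the two partners, with 1.99 Å for N4-C5 (bond order 0.54), 1.97 Å for N7-C6 (0.56).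

The path goes on beyond the point at 49% of that stretch: the energy there is still 85.5 kcal/mol above the minimum at the product end of the path. The step has a -71.2 kcal/mol reaction energy between the minima at the two ends of the path, in electronic energy at B3LYP-D3(BJ)/def2-SVP in the gas phase.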